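How high is the barrier for this step, and how far does the number differ from level to level?

Start with the drawing, `C[C@@H]1[C@@H](C)[C@H:7]2[CH:8]=[CH:9][C@@H:2]1[C:3](=O)[O:1]2>>O=[C:3]=[O:1].C[C@@H]1[C@@H](C)[CH:7]=[CH:8][CH:9]=[CH:2]1`. C2 carries the carbonyl carbon C3, and C7 carries the ring oxygen O1, which is bonded to C3. Each of these two bridgehead carbons also has a neighbouring ring carbon that bears a methyl group, and a neighbouring alkene carbon: C9 on the side of C2, C8 on the side of C7.

Compare the two sides of the arrow and the changes can be read off. Two bonds break, C2-C3 and C7-O1. O1-C3 rises to a double bond in the carbon dioxide. C2-C9 and C8-C7 each rise to a double bond, and C9-C8 drops to a single bond, which leaves a six-membered ring with two double bonds and the two methyl groups.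

As drawn, from left to right, this step is a retro-Diels-Alder loss of carbon dioxide from the bicyclic adduct of a 2-pyrone and an alkene.

The saddle point and the minima on both sides were optimised at B3LYP-D3(BJ)/def2-SVP. Two questions stay open. How high does the saddle point stand above the reactant? And how far does that number differ when other levels are applied to these structures?

Unless something else is named, an energy here is an electronic energy at B3LYP-D3(BJ)/def2-SVP in the gas phase, and a barrier is counted from the reactant at its lowest located minimum. For the climb from the reactant, the calculation gives a barrier of 31.8 kcal/mol above the reactant at its lowest located minimum, in electronic energy at B3LYP-D3(BJ)/def2-SVP in the gas phase. The overall balance of the step is a -2.0 kcal/mol reaction energy between the separate, relaxed molecules of the two sides, in electronic energy at B3LYP-D3(BJ)/def2-SVP in the gas phase.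

Now take the other levels, each a single point on the optimised structures. The next single point yields a barrier of 35.3 kcal/mol above the reactant at its lowest located minimum, in electronic energy at PBE0-D3(BJ)/def2-TZVP//B3LYP-D3(BJ)/def2-SVP in the gas phase. With B3LYP-D3(BJ)/def2-SVP as the reference, PBE0-D3(BJ)/def2-TZVP//B3LYP-D3(BJ)/def2-SVP gives a barrier, counted from the reactant at its lowest located minimum, that is 3.5 kcal/mol higher, in electronic energy in the gas phase. The balance of the step on these structures stands at a 0.7 kcal/mol reaction energy between the separate, relaxed molecules of the two sides, in electronic energy at PBE0-D3(BJ)/def2-TZVP//B3LYP-D3(BJ)/def2-SVP in the gas phase.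

The remaining single point yields a barrier of 36.6 kcal/mol above the reactant at its lowest located minimum, in electronic energy at ωB97X-D/def2-TZVP//B3LYP-D3(BJ)/def2-SVP in the gas phase. With B3LYP-D3(BJ)/def2-SVP as the reference, ωB97X-D/def2-TZVP//B3LYP-D3(BJ)/def2-SVP gives a barrier, counted from the reactant at its lowest located minimum, that is 4.8 kcal/mol higher, in electronic energy in the gas phase. For the balance of the step, this last calculation has a -4.4 kcal/mol reaction energy between the separate, relaxed molecules of the two sides, in electronic energy at ωB97X-D/def2-TZVP//B3LYP-D3(BJ)/def2-SVP in the gas phase.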